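`O=[C:5]([CH:3]=[N+:6]=[N-:4])[CH2:9]C1OCCO1`

Both reactants share one core. The carbonyl carbon C5 is bonded to the diazo carbon C3 on one side and to the methylene carbon C9 on the other, and C3 carries the chain N6 and N4. What varies is the group on C9: a dioxolane ring in `[N-]=[N+]=CC(=O)CC1OCCO1` and a furan ring in `[N-]=[N+]=CC(=O)Cc1ccco1`. For the dioxolane member the step is `O=[C:5]([CH:3]=[N+:6]=[N-:4])[CH2:9]C1OCCO1>>[N:4]#[N:6].O=[C:5]=[CH:3][CH2:9]C1OCCO1`, and for the furan member it is `O=[C:5]([CH:3]=[N+:6]=[N-:4])[CH2:9]c1ccco1>>[N:4]#[N:6].O=[C:5]=[CH:3][CH2:9]c1ccco1`. Reading the drawings, C3-N6 breaks, C9-C5 breaks and C9-C3 forms, and dinitrogen leaves. The changed group stands directly on C9, an atom that loses one bond and gains another. It is not a remote spectator.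

How high is the barrier for each ring? The forecaster pictured C9 passing through a bridging position between C5 and C3 and carrying partial positive character. Any group that helps C9 tolerate this should lower the barrier. The forecaster reasoned that the 2-furyl ring would feed electron density into that deficit through conjugation. The forecaster reasoned that the oxygens of the dioxolane ring would withdraw inductively and that this group would have no pi system to share. It thought the loss of dinitrogen would dominate both barriers and would depend little on the group. The forecaster expected the 2-furyl member to have the lower barrier, and it guessed a figure for the gap.

Unless something else is named, an energy here is an electronic energy at ωB97M-V/def2-TZVP on geometries from B3LYP-D3(BJ)/def2-SVP in the gas phase, and a barrier is counted from the reactant at its lowest located minimum. The blind forecast that the 2-furyl member would have the lower barrier does not hold: the barrier in electronic energy above the reactant at its lowest located minimum at ωB97M-V/def2-TZVP//B3LYP-D3(BJ)/def2-SVP in the gas phase for the 2-furyl member, 35.9 kcal/mol, is higher than that for the 1,3-dioxolan-2-yl member, 32.4 kcal/mol. On the size of the gap, the blind forecast of 2.0 kcal/mol for the gap by which the 2-furyl member would lie below the other, both barriers taken in electronic energy above the reactant at its lowest located minimum at ωB97M-V/def2-TZVP//B3LYP-D3(BJ)/def2-SVP in the gas phase, came out 5.5 kcal/mol too large. For this one change on C9, the barrier in electronic energy above the reactant at its lowest located minimum at ωB97M-V/def2-TZVP//B3LYP-D3(BJ)/def2-SVP in the gas phase of the 2-furyl member lies 3.5 kcal/mol above that of the 1,3-dioxolan-2-yl member.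

Now to the inside of each transition state, bond by bond. By bond order is meant the Wiberg bond order in the IAO basis, by charge the IAO charge, at B3LYP-D3(BJ)/def2-SVP. The group sits on C9, and the two bonds at that atom are the place to look at next. The two members are about the same in the share of its change in bond order that C9-C3 has made, the share of its change in bond order that C9-C5 has made, the charge on C9, the charge on C5 and the charge on N6, all at the transition state.

That leaves the bond to nitrogen, C3-N6: the share of its change in bond order that C3-N6 has made at the transition state of the 1,3-dioxolan-2-yl member, 86%, is larger than that at the transition state of the 2-furyl member, 80%. How does that bond stand against the other two within each member? At the transition state of the 1,3-dioxolan-2-yl member, C9-C3 is less advanced than C3-N6, and C3-N6 is further along than C9-C5 at the transition state of the 1,3-dioxolan-2-yl member. Checking the other ring, at the transition state of the 2-furyl member, C9-C3 is less advanced than C3-N6, and C3-N6 is further along than C9-C5 at the transition state of the 2-furyl member.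

The atom that carries that bond is C3, and the calculation has its charge for both rings. It shows -0.23 e on C3 at the transition state of the 1,3-dioxolan-2-yl member, set beside -0.25 e on C3 at the transition state of the 2-furyl member.

Where does the step end? Each member gives dinitrogen plus a ketene, `O=C=CCC1OCCO1` or `O=C=CCc1ccco1`. The reaction energy in electronic energy between the separate, relaxed molecules of the two sides at ωB97M-V/def2-TZVP//B3LYP-D3(BJ)/def2-SVP in the gas phase for the 1,3-dioxolan-2-yl member, -35.3 kcal/mol, is lower than that for the 2-furyl member, -32.2 kcal/mol.

Last, the barriers at the geometry's own level: the barrier in electronic energy above the reactant at its lowest located minimum at B3LYP-D3(BJ)/def2-SVP in the gas phase for the 1,3-dioxolan-2-yl member, 44.4 kcal/mol, and that for the 2-furyl member, 43.9 kcal/mol, are about the same.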